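Which bonds have to be made here? Look at the step as drawn, `C/[CH:1]=[CH:7]/[CH:2]=[CH2:4].Fc1ccc(C[CH:8]=[O:5])cc1>>C[C@H:1]1[CH:7]=[CH:2][CH2:4][C@H:8](Cc2ccc(F)cc2)[O:5]1`, and follow the labels. Two bonds form, C4-C8 and C1-O5, and they close a six-membered ring in the product. And what has to give way? C4-C2, C7-C1 and C8-O5 each drop to a single bond, while C2-C7 rises to a double bond. The step drawn here, read from left to right, is a hetero-Diels-Alder reaction of a diene with a heterodienophile.

Where does the geometry come from? The saddle point and the minima on both sides were optimised at B3LYP-D3(BJ)/def2-SVP, and each other level you meet today is a single point on those structures. At the saddle point the reacting atoms form a ring of six atoms, and the shape is exo. How high is the barrier at the geometry's own level? How far does the number differ at the other levels? For what comes, unless the sentence names something else, read every energy as electronic energy at B3LYP-D3(BJ)/def2-SVP in the gas phase and every barrier as measured from the separated molecules.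

Take the shifts before the barriers. Keep the functional and change the basis set, and with B3LYP-D3(BJ)/def2-SVP as the reference, B3LYP-D3(BJ)/def2-TZVP//B3LYP-D3(BJ)/def2-SVP gives a barrier, counted from the separated molecules, that is 4.6 kcal/mol higher, in electronic energy in the gas phase. Now take another functional on another basis set: with B3LYP-D3(BJ)/def2-SVP as the reference, M06-2X/6-31G(d)//B3LYP-D3(BJ)/def2-SVP gives a barrier, counted from the separated molecules, that is 2.3 kcal/mol higher, in electronic energy in the gas phase. Then comes a new functional on the basis set of the geometry, where with B3LYP-D3(BJ)/def2-SVP as the reference, ωB97X-D/def2-SVP//B3LYP-D3(BJ)/def2-SVP gives a barrier, counted from the separated molecules, that is 3.1 kcal/mol higher, in electronic energy in the gas phase. Give that same functional the basis set of the first shift, and with B3LYP-D3(BJ)/def2-SVP as the reference, ωB97X-D/def2-TZVP//B3LYP-D3(BJ)/def2-SVP gives a barrier, counted from the separated molecules, that is 7.4 kcal/mol higher, in electronic energy in the gas phase. Last, on that basis set, take a further functional: with B3LYP-D3(BJ)/def2-SVP as the reference, ωB97M-V/def2-TZVP//B3LYP-D3(BJ)/def2-SVP gives a barrier, counted from the separated molecules, that is 5.9 kcal/mol higher, in electronic energy in the gas phase.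

And the barriers themselves? Keep the same order of levels. You begin with a 15.5 kcal/mol barrier above the separated molecules, in electronic energy at B3LYP-D3(BJ)/def2-SVP in the gas phase. With the basis set changed, you have a 20.1 kcal/mol barrier above the separated molecules, in electronic energy at B3LYP-D3(BJ)/def2-TZVP//B3LYP-D3(BJ)/def2-SVP in the gas phase. The next level gives the step a 17.8 kcal/mol barrier above the separated molecules, in electronic energy at M06-2X/6-31G(d)//B3LYP-D3(BJ)/def2-SVP in the gas phase. Then you write down an 18.6 kcal/mol barrier above the separated molecules, in electronic energy at ωB97X-D/def2-SVP//B3LYP-D3(BJ)/def2-SVP in the gas phase. After that stands a 22.9 kcal/mol barrier above the separated molecules, in electronic energy at ωB97X-D/def2-TZVP//B3LYP-D3(BJ)/def2-SVP in the gas phase. The final level of the row assigns a 21.4 kcal/mol barrier above the separated molecules, in electronic energy at ωB97M-V/def2-TZVP//B3LYP-D3(BJ)/def2-SVP in the gas phase.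

What about the far end of the path, the product against the two starting molecules? Use the same order again. The geometry's own level gives a reaction energy of -28.1 kcal/mol between the separate, relaxed molecules of the two sides, in electronic energy at B3LYP-D3(BJ)/def2-SVP in the gas phase. With the basis set changed, you have a reaction energy of -20.4 kcal/mol between the separate, relaxed molecules of the two sides, in electronic energy at B3LYP-D3(BJ)/def2-TZVP//B3LYP-D3(BJ)/def2-SVP in the gas phase. The next level gives the step a reaction energy of -34.6 kcal/mol between the separate, relaxed molecules of the two sides, in electronic energy at M06-2X/6-31G(d)//B3LYP-D3(BJ)/def2-SVP in the gas phase. Then you write down a reaction energy of -33.9 kcal/mol between the separate, relaxed molecules of the two sides, in electronic energy at ωB97X-D/def2-SVP//B3LYP-D3(BJ)/def2-SVP in the gas phase. After that stands a reaction energy of -27.0 kcal/mol between the separate, relaxed molecules of the two sides, in electronic energy at ωB97X-D/def2-TZVP//B3LYP-D3(BJ)/def2-SVP in the gas phase. The final level of the row assigns a reaction energy of -28.9 kcal/mol between the separate, relaxed molecules of the two sides, in electronic energy at ωB97M-V/def2-TZVP//B3LYP-D3(BJ)/def2-SVP in the gas phase.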